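Question: what happens, bond by bond, when `O=[S:3]1(=O)[CH2:1][CH:5]=[C:7](c2ccncc2)[CH2:6]1` gives sulfur dioxide and a diene, and how high is the barrier on the way?

Answer: the reactant end of the path holds a five-membered ring made of S3, C1, C5, C7 and C6. S3 carries two oxygen atoms and is bonded to the two methylene carbons, C1 and C6. C5 and C7 share the double bond of the ring, and C7 also bears the pyridine ring. C5 is bonded to C1, and C7 is bonded to C6.

At the product end stand `O=[S:3]=O`, which is sulfur dioxide, and the diene `[CH2:1]=[CH:5][C:7](=[CH2:6])c1ccncc1`. S3 leaves with both of its oxygen atoms. C1, C5, C7 and C6 remain as an open chain of four carbons, with the pyridine ring on C7.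

Comparing the two ends gives the list of changes. Two bonds break, C1-S3 and C6-S3. C1-C5 rises to a double bond, C7-C6 rises to a double bond, and C5-C7 drops to a single bond.

The structures leave several questions open. Does the path pass through an intermediate? Where does the transition state lie, and how high is it? Which of the two carbon-sulfur bonds has come further there?

Barriers are counted from the minimum at the reactant end of the path; unless something else is named they are given in electronic energy, in the gas phase, at B3LYP-D3(BJ)/def2-SVP. Bond orders are Wiberg bond orders in the IAO basis. The atoms to watch are S3 and its two carbon neighbours. 1% into the stretch of the path in which the bonds change, the electronic energy at B3LYP-D3(BJ)/def2-SVP in the gas phase stands at 7.0 kcal/mol above the minimum at the reactant end of the path; C1-S3 is 1.89 Å long (bond order 0.70), C6-S3 is 1.85 Å long (0.72).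

On the question of an intermediate, the path has a single stage. The next thing to locate is the saddle point. The transition state comes at 49% of the stretch of the path in which the bonds change, and judged by how far the bond changes have come, the transition state is central. The transition state carries a barrier of 19.8 kcal/mol in electronic energy above the minimum at the reactant end of the path at B3LYP-D3(BJ)/def2-SVP in the gas phase, and beside it stands a barrier of 33.7 kcal/mol in electronic energy above the minimum at the reactant end of the path at ωB97M-V/def2-TZVP//B3LYP-D3(BJ)/def2-SVP in the gas phase.

Now the two carbon-sulfur bonds at the saddle point itself. 49% into the stretch of the path in which the bonds change, the electronic energy at B3LYP-D3(BJ)/def2-SVP in the gas phase stands at 19.8 kcal/mol above the minimum at the reactant end of the path; C1-S3 is 2.46 Å long (bond order 0.28), C6-S3 is 2.14 Å long (0.45). Comparing the pair there, C1-S3 is further along than C6-S3 at the transition state. Bond by bond, C1-S3 reaches half of its change at 40% of the stretch of the path in which the bonds change, and C6-S3 reaches half of its change at 54% of that stretch.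

The stretch towards the diene and sulfur dioxide comes next, and the contacts of S3 with C1 and C6 are again what to look at. 75% into the stretch of the path in which the bonds change, the electronic energy at B3LYP-D3(BJ)/def2-SVP in the gas phase stands at 14.3 kcal/mol above the minimum at the reactant end of the path; C1-S3 is 2.73 Å long (bond order 0.09), C6-S3 is 2.47 Å long (0.18).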